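`C[c:5]1o[c:9](C)[c:6](N)[n:2]1`

Three atoms form a ring at the saddle point: C5 and C9, which carry the bond making, and the oxygen that joins them, which simply keeps both its bonds. What does the step do? The starting compound `C[c:5]1o[c:9](C)[c:6](N)[n:2]1` is a five-membered ring in which that oxygen sits between C5 and C9, N2 links C5 to C6, and C6 bears the amino group; C5 and C9 each bear a methyl group. In the product `C[C:5]12O[C:9]1(C)[C:6](N)=[N:2]2` the C5-C9 bond forms across the ring, so the five-membered ring is divided into a three-membered ring with the oxygen and a four-membered ring with N2 and C6. As drawn, C6-N2 rises to a double bond in the product. The whole change is `C[c:5]1o[c:9](C)[c:6](N)[n:2]1>>C[C:5]12O[C:9]1(C)[C:6](N)=[N:2]2`.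

What has to be known about such a step is how high its barrier stands, and a barrier is a number only at a named level. The saddle point and the minima on both sides were optimised at B3LYP-D3(BJ)/def2-SVP in the gas phase; every other level enters as a single point on those geometries. The open questions are these. How high is the barrier at the level of the geometries? What does each of the other levels give? By how much does each of them move the number, and which way?

A convention comes before any energy: unless something else is named, an energy here is an electronic energy at B3LYP-D3(BJ)/def2-SVP in the gas phase, and a barrier is counted from the minimum at the reactant end of the path. With that settled, the calculation gives for the ring closure an 86.3 kcal/mol barrier in electronic energy above the minimum at the reactant end of the path at B3LYP-D3(BJ)/def2-SVP in the gas phase. The same calculation yields an 86.0 kcal/mol barrier in electronic energy above the minimum at the reactant end of the path at B3LYP/def2-SVP//B3LYP-D3(BJ)/def2-SVP in the gas phase. Next in the row of levels stands an 83.5 kcal/mol barrier in electronic energy above the minimum at the reactant end of the path at M06-2X/def2-TZVP//B3LYP-D3(BJ)/def2-SVP in the gas phase. The row closes with an 82.3 kcal/mol barrier in electronic energy above the minimum at the reactant end of the path at ωB97M-V/def2-TZVP//B3LYP-D3(BJ)/def2-SVP in the gas phase.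

Where does the product lie against the starting compound? For the level of the geometries the calculation gives a reaction energy of 60.1 kcal/mol in electronic energy between the minima at the two ends of the path at B3LYP-D3(BJ)/def2-SVP in the gas phase. Then comes a reaction energy of 60.1 kcal/mol in electronic energy between the minima at the two ends of the path at B3LYP/def2-SVP//B3LYP-D3(BJ)/def2-SVP in the gas phase. The third level gives a reaction energy of 56.1 kcal/mol in electronic energy between the minima at the two ends of the path at M06-2X/def2-TZVP//B3LYP-D3(BJ)/def2-SVP in the gas phase, and the fourth gives a reaction energy of 54.8 kcal/mol in electronic energy between the minima at the two ends of the path at ωB97M-V/def2-TZVP//B3LYP-D3(BJ)/def2-SVP in the gas phase.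

Now the shifts of the barrier, in the same order. According to the calculation, in electronic energy in the gas phase, the change from B3LYP-D3(BJ)/def2-SVP to B3LYP/def2-SVP//B3LYP-D3(BJ)/def2-SVP moves the barrier, counted from the minimum at the reactant end of the path, by 0.3 kcal/mol, which counts as about the same. For the next level, in electronic energy in the gas phase, the change from B3LYP-D3(BJ)/def2-SVP to M06-2X/def2-TZVP//B3LYP-D3(BJ)/def2-SVP lowers the barrier, counted from the minimum at the reactant end of the path, by 2.8 kcal/mol. For the remaining one, in electronic energy in the gas phase, the change from B3LYP-D3(BJ)/def2-SVP to ωB97M-V/def2-TZVP//B3LYP-D3(BJ)/def2-SVP lowers the barrier, counted from the minimum at the reactant end of the path, by 4.0 kcal/mol.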